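Take the bonds that have to be made and broken in `CO[B:2](OC)[C@@H:3]1[CH:8]=[CH:7][CH:5]=[C:6]1OC>>CO[B:2](OC)[C@:6]1(OC)[CH:3]=[CH:8][CH:7]=[CH:5]1`: B2-C6 forms and B2-C3 breaks. Read the drawing with me. The boron, with its two methoxy groups, starts on C3, the ring carbon that also carries a hydrogen. C6 is its neighbour in the five-membered ring and carries a methoxy group of its own. What else has to happen? C3-C8 rises to a double bond, and so does C5-C7. C6-C5 drops to a single bond, and so does C7-C8. The two ring double bonds therefore end up in new places.

As drawn, from left to right, this step is a [1,5]-sigmatropic shift of a boryl group around a cyclopentadiene ring.

Now, how high is the barrier? You will hear that question answered with several numbers for one and the same saddle point, all of them correct. So which starting point do we count from, which level do we use, and what happens when we switch the medium?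

Let me fix the convention first: unless something else is named, barriers are counted from the reactant at its lowest located minimum and given in electronic energy, in the gas phase, at ωB97M-V/def2-TZVP//B3LYP-D3(BJ)/def2-SVP. Under that convention, this step has a 25.3 kcal/mol barrier in electronic energy above the reactant at its lowest located minimum at ωB97M-V/def2-TZVP//B3LYP-D3(BJ)/def2-SVP in the gas phase.

What about the minimum that the path itself reaches at its reactant end? That is a starting point of its own, and from it the calculation gives a 23.6 kcal/mol barrier in electronic energy above the minimum at the reactant end of the path at ωB97M-V/def2-TZVP//B3LYP-D3(BJ)/def2-SVP in the gas phase.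

Now hold the geometries and ask what other levels say. The barrier in electronic energy above the reactant at its lowest located minimum in the gas phase, always with the saddle point and the minima on both sides as optimised at B3LYP-D3(BJ)/def2-SVP, comes to 25.1 kcal/mol at B3LYP-D3(BJ)/def2-SVP, 26.4 kcal/mol at B3LYP-D3(BJ)/def2-TZVP, 23.4 kcal/mol at M06-2X/6-31G(d), 23.8 kcal/mol at PBE0-D3(BJ)/def2-TZVP and 25.3 kcal/mol at ωB97M-V/def2-TZVP. How does each compare with the level of the geometry itself? Take them one at a time. In electronic energy in the gas phase, the change from B3LYP-D3(BJ)/def2-SVP to B3LYP-D3(BJ)/def2-TZVP//B3LYP-D3(BJ)/def2-SVP raises the barrier, counted from the reactant at its lowest located minimum, by 1.3 kcal/mol. Next, in electronic energy in the gas phase, the change from B3LYP-D3(BJ)/def2-SVP to M06-2X/6-31G(d)//B3LYP-D3(BJ)/def2-SVP lowers the barrier, counted from the reactant at its lowest located minimum, by 1.7 kcal/mol. Then, in electronic energy in the gas phase, the change from B3LYP-D3(BJ)/def2-SVP to PBE0-D3(BJ)/def2-TZVP//B3LYP-D3(BJ)/def2-SVP lowers the barrier, counted from the reactant at its lowest located minimum, by 1.3 kcal/mol.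

Take the solvent last. You have two media here, with two continuum models for each. First the two models of one solvent: at B3LYP-D3(BJ)/def2-SVP, in electronic energy, a conductor-like polarizable continuum model of acetonitrile in place of the gas phase moves the barrier, counted from the reactant at its lowest located minimum, by 0.7 kcal/mol: the two values count as about the same, and at B3LYP-D3(BJ)/def2-SVP, in electronic energy, the SMD (solvation model based on density) continuum model of acetonitrile in place of the gas phase moves the barrier, counted from the reactant at its lowest located minimum, by 0.6 kcal/mol: the two values count as about the same. Then the two models of the other: at B3LYP-D3(BJ)/def2-SVP, in electronic energy, a conductor-like polarizable continuum model of toluene in place of the gas phase moves the barrier, counted from the reactant at its lowest located minimum, by 0.4 kcal/mol: the two values count as about the same, and at B3LYP-D3(BJ)/def2-SVP, in electronic energy, the SMD (solvation model based on density) continuum model of toluene in place of the gas phase moves the barrier, counted from the reactant at its lowest located minimum, by 0.2 kcal/mol: the two values count as about the same.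

And where does the step lead? You arrive at the product, with the boron and the methoxy group both on C6. The step has a reaction energy that comes to 14.6 kcal/mol in electronic energy between the minima at the two ends of the path at B3LYP-D3(BJ)/def2-SVP in the gas phase. It also has a reaction energy that comes to 13.4 kcal/mol in electronic energy between the minima at the two ends of the path at ωB97M-V/def2-TZVP//B3LYP-D3(BJ)/def2-SVP in the gas phase.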